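`C[O:4][CH:7](C)[C:2](=O)[NH:9]C`

In the reactant, the carbonyl carbon C2 bears the carbonyl oxygen, the methylamino nitrogen N9 and the neighbouring carbon C7. C7 carries a methyl group, a hydrogen and the methoxy oxygen O4. N9 also carries a methyl group and a hydrogen, and O4 also carries a methyl group. The step is drawn as `C[O:4][CH:7](C)[C:2](=O)[NH:9]C>>C[O:4][C:2](=O)[CH:7](C)[NH:9]C`. The methoxy oxygen ends up on the carbonyl carbon and the methylamino nitrogen ends up on C7, and an amide becomes an ester. C7-N9 forms and C2-O4 forms; C7-O4 breaks and N9-C2 breaks. All four changes pass through one transition state, in which the reacting atoms form a ring of four atoms.

From the structures one would expect C2 to act as the electrophilic site. The forecaster reasoned that O4 would lean over to C2 and build an oxygen bridge as the carbonyl bond lengthened. Only with that bridge developed should C7-O4 stretch, and N9 should then slide toward C7. C2-O4 was expected to change before C7-O4. The path should run in two stages: bridge formation, then the release of O4 from C7 along with the transfer of N9. The forecaster reasoned that both heteroatoms must bridge at once, and it judged the barrier from that demand. The transition state should sit centrally along the path.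

Now the path itself, from the reactant end to the product end. Unless something else is named, an energy here is an electronic energy at B3LYP-D3(BJ)/def2-SVP in the gas phase, and a barrier is counted from the minimum at the reactant end of the path. Bond orders are Wiberg bond orders in the IAO basis. For O4 and its contacts with C7 and C2, 25% into the stretch of the path in which the bonds change, the electronic energy at B3LYP-D3(BJ)/def2-SVP in the gas phase stands at 74.2 kcal/mol above the minimum at the reactant end of the path; C7-N9 is 2.42 Å long (bond order 0.04), C2-O4 is 1.81 Å long (0.33), C7-O4 is 2.03 Å long (0.54), N9-C2 is 1.41 Å long (1.04).

Where does the transition state lie? The transition state lies at 40% of the stretch of the path in which the bonds change. The blind forecast that the transition state would be central holds: judged by how far the bond changes have come at the transition state, 48% on average (under 40% early, over 60% late), the transition state is central; the per cent of the stretch says where it lies on the way, which is another measure.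

At the transition state the calculation gives a barrier in electronic energy above the minimum at the reactant end of the path at ωB97M-V/def2-TZVP//B3LYP-D3(BJ)/def2-SVP in the gas phase that comes to 85.4 kcal/mol. Beside it stands a barrier in electronic energy above the minimum at the reactant end of the path at B3LYP-D3(BJ)/def2-SVP in the gas phase that comes to 82.7 kcal/mol. The blind forecast of 68.0 kcal/mol for the barrier in electronic energy above the minimum at the reactant end of the path at B3LYP-D3(BJ)/def2-SVP in the gas phase came out 14.7 kcal/mol too low.

Do the bonds change together or one after the other? Along the path N9-C2 lags behind C7-O4, and along the path C7-N9 lags behind C2-O4. On the sequence of the two bonds at O4, the blind forecast that C2-O4 would change before C7-O4 along the path has the numbers leaning against it: the bond orders early in the stretch put C7-O4 ahead, though not by enough on every measure for a firm call. The forecast that the path would run in two stages does not hold: the path has a single stage.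

For N9 and its contacts with C2 and C7, 100% into the stretch of the path in which the bonds change, the electronic energy at B3LYP-D3(BJ)/def2-SVP in the gas phase stands at 19.3 kcal/mol above the minimum at the reactant end of the path; C7-N9 is 1.49 Å long (bond order 0.95), C2-O4 is 1.36 Å long (1.03), C7-O4 is 2.32 Å long (0.02), N9-C2 is 2.12 Å long (0.13). At 100% of that stretch the path is not yet at its end: the energy there lies 22.2 kcal/mol above the minimum at the product end of the path. The step has a reaction energy in electronic energy between the minima at the two ends of the path at B3LYP-D3(BJ)/def2-SVP in the gas phase that comes to -2.9 kcal/mol.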